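`FC(F)(F)[C:5]([CH:6]=[CH2:7])=[CH2:8].N#CCOC(=O)[CH:3]=[CH2:1]>>N#CCOC(=O)[C@H:3]1[CH2:8][C:5](C(F)(F)F)=[CH:6][CH2:7][CH2:1]1`

`C[C:5]([CH:6]=[CH2:7])=[CH2:8].N#CCOC(=O)[CH:3]=[CH2:1]>>C[C:5]1=[CH:6][CH2:7][CH2:1][C@@H:3](C(=O)OCC#N)[CH2:8]1`

As drawn, from left to right, either reaction is a Diels-Alder reaction.

The single change between the two structures is the group on C5: the trifluoromethyl member has a trifluoromethyl group there, the methyl member a methyl group. Everything else in the two starting pairs is the same. C5 belongs to the diene, a chain of four carbons running C8, C5, C6, C7, with double bonds C5-C8 and C7-C6 linked by the single bond C6-C5. The partner in both reactions is the same acrylate ester, whose alkene is C1-C3; C3 carries the ester group, and the alcohol part of that ester is a methylene bearing a cyano group. Two bonds form: C7-C1 and C8-C3. These join the ends of the diene to the two alkene carbons, so a six-membered ring closes. No bond breaks outright. C5-C8 drops to a single bond, C7-C6 drops to a single bond, C1-C3 drops to a single bond, and C6-C5 rises to a double bond. The changed group stands on C5, an atom that takes part in neither new bond, and right next to C8, which does. Each product is a cyclohexene with its ring double bond at C6-C5, the changed group on C5 and the ester group on C3, with C8 lying between those two ring atoms.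

The energies at both levels rest on the geometries optimised at B3LYP-D3(BJ)/def2-SVP; the kind of energy and the medium stay the same throughout: electronic energy, in the gas phase; for either member a barrier is the height above the separated molecules; gaps of 1.0 kcal/mol or less are left uncalled.

At M06-2X/def2-TZVP one finds a barrier of 12.9 kcal/mol for the trifluoromethyl member and of 13.6 kcal/mol for the methyl member; at 0.7 kcal/mol apart the two are too close to call.

The barriers at ωB97M-V/def2-TZVP are 13.5 kcal/mol for the trifluoromethyl member and 14.6 kcal/mol for the methyl member: the two lie 1.1 kcal/mol apart, and the trifluoromethyl member has the lower barrier.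

The trifluoromethyl member's barrier moves by +0.6 kcal/mol from M06-2X/def2-TZVP to ωB97M-V/def2-TZVP, the methyl member's by +1.0 kcal/mol; taken as the methyl member's barrier less the trifluoromethyl member's, the gap is +0.7 kcal/mol at M06-2X/def2-TZVP and +1.1 kcal/mol at ωB97M-V/def2-TZVP, a move of 0.4 kcal/mol.

Among 3,577 counted pairs that 3,821 reactions of the class form, barriers move by 0.8 kcal/mol in the median, gaps by 0.2 kcal/mol, each taken without its sign; in eight of ten pairs the gap moves by 0.3 kcal/mol at most; of the 1,957 pairs whose gap is called at M06-2X/def2-TZVP, the order at ωB97M-V/def2-TZVP is the same in 1,832, the reverse in none and too close to call in 125; this pair is among those counted.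

Should a further pair of this class come up, carry the gap over from M06-2X/def2-TZVP to ωB97M-V/def2-TZVP unchanged and allow 0.3 kcal/mol, which covers eight cases of ten; against a gap's 0.2 kcal/mol, a barrier's own median move is 0.8 kcal/mol: twice as much or more; these numbers leave aside how near either level comes to the truth.

The gap of this pair moves by 0.4 kcal/mol, which lies beyond the 0.3 kcal/mol that covers eight cases of ten; too close to call at M06-2X/def2-TZVP, the pair's order is called at ωB97M-V/def2-TZVP: the trifluoromethyl member has the lower barrier.

How often such an estimate holds was counted on some computed cases of the class; for further cases it may hold less often.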